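Two molecules stand on the left, and the groups on and next to their reacting atoms can be read from the drawing: `c1ccc([N+:7](=[CH2:8])[O-:1])cc1.C/[CH:9]=[CH:4]\OC(F)(F)F>>C[C@@H:9]1[CH2:8][N:7](c2ccccc2)[O:1][C@@H:4]1OC(F)(F)F`. In the first molecule, N7 carries the phenyl ring and is bound to O1 and to the methylene end C8. N7 bears a formal positive charge and O1 a formal negative one. In the second molecule, the double bond joins C9, which bears a methyl group, to C4, which bears the trifluoromethoxy group through its oxygen. C9 and C4 each carry one hydrogen. On the right, two bonds form, C8-C9 and O1-C4, while C8-N7 and C9-C4 each drop to a single bond. The product is a five-membered ring with O1 and N7 as neighbours, the phenyl ring on N7, the methyl group on C9 and the trifluoromethoxy group on C4.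

As drawn, from left to right, this step is a 1,3-dipolar cycloaddition of a nitrone to an alkene.

The saddle point of this step is the exo one, with a ring of five reacting atoms. It and the minima on both sides were optimised at B3LYP-D3(BJ)/def2-SVP, and each further level in this discussion is a single point on those geometries. Two questions are open for this one saddle point. What does each further level do to the barrier, and how high is the barrier at each of them?

As the convention for this discussion, unless something else is named, an energy here is an electronic energy at B3LYP-D3(BJ)/def2-SVP in the gas phase and a barrier is counted from the separated molecules. The shifts come ahead of the barriers themselves. The series opens with one single-point level: set against B3LYP-D3(BJ)/def2-SVP, M06-2X/6-311+G(d,p)//B3LYP-D3(BJ)/def2-SVP raises the barrier, counted from the separated molecules, by 4.4 kcal/mol; both barriers are in electronic energy in the gas phase. Next in line, set against B3LYP-D3(BJ)/def2-SVP, M06-2X/def2-TZVP//B3LYP-D3(BJ)/def2-SVP raises the barrier, counted from the separated molecules, by 6.4 kcal/mol; both barriers are in electronic energy in the gas phase. The last of the single-point levels has a functional of its own, and set against B3LYP-D3(BJ)/def2-SVP, ωB97X-D/6-311+G(d,p)//B3LYP-D3(BJ)/def2-SVP raises the barrier, counted from the separated molecules, by 5.9 kcal/mol; both barriers are in electronic energy in the gas phase.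

The barriers themselves now stand in the same order of levels, behind that of the geometry's own level. Level after level on the same structures (the saddle point and the minima on both sides, from B3LYP-D3(BJ)/def2-SVP), the barrier in electronic energy above the separated molecules in the gas phase reads 3.9 kcal/mol at B3LYP-D3(BJ)/def2-SVP, 8.3 kcal/mol at M06-2X/6-311+G(d,p), 10.3 kcal/mol at M06-2X/def2-TZVP and 9.8 kcal/mol at ωB97X-D/6-311+G(d,p).

A further question concerns the two ends of the step, the separate molecules on the left and the ring on the right. What energy separates them at each of these levels? The step as drawn comes out with a reaction energy of -42.4 kcal/mol at B3LYP-D3(BJ)/def2-SVP in the gas phase, in electronic energy, between the separate, relaxed molecules of the two sides. Next stands a reaction energy of -45.5 kcal/mol at M06-2X/6-311+G(d,p)//B3LYP-D3(BJ)/def2-SVP in the gas phase, in electronic energy, between the separate, relaxed molecules of the two sides. The third entry in the series is a reaction energy of -43.0 kcal/mol at M06-2X/def2-TZVP//B3LYP-D3(BJ)/def2-SVP in the gas phase, in electronic energy, between the separate, relaxed molecules of the two sides. The series closes with a reaction energy of -43.2 kcal/mol at ωB97X-D/6-311+G(d,p)//B3LYP-D3(BJ)/def2-SVP in the gas phase, in electronic energy, between the separate, relaxed molecules of the two sides.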